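`C/[N:7]=[C:8](\C)[O:9][c:5]1ccc(-c2ccco2)cc1`

A: C5-N7 has to form and C5-O9 has to break. In `C/[N:7]=[C:8](\C)[O:9][c:5]1ccc(-c2ccco2)cc1` the ring carbon C5 is bonded to O9, and in `C[C:8](=[O:9])[N:7](C)[c:5]1ccc(-c2ccco2)cc1` it is bonded to N7.

B: What happens to the atoms between O9 and N7?

A: O9-C8 rises to a double bond and C8-N7 drops to a single bond. The methyl group on N7 and the methyl group on C8 stay on their atoms, and the furan ring stays para to C5.

B: Where does the geometry of the saddle point come from?

A: The saddle point and the minima on both sides were optimised at B3LYP-D3(BJ)/def2-SVP. Every other level here is a single point on those geometries.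

B: Then three questions are open. How high is the barrier at the geometry's own level? What does the reaction energy come to there? And how far does each number differ at the other levels?

A: Start at the geometry's own level: energies are given in electronic energy at B3LYP-D3(BJ)/def2-SVP in the gas phase, unless something else is named, and a barrier is counted from the reactant at its lowest located minimum. For this migration of C5 the calculation finds a 40.1 kcal/mol barrier in electronic energy above the reactant at its lowest located minimum at B3LYP-D3(BJ)/def2-SVP in the gas phase. The step from `C/N=C(\C)Oc1ccc(-c2ccco2)cc1` to `CC(=O)N(C)c1ccc(-c2ccco2)cc1` has a reaction energy in electronic energy between the separate, relaxed molecules of the two sides at B3LYP-D3(BJ)/def2-SVP in the gas phase that comes to -21.3 kcal/mol.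

B: Take the basis set next. What comes out at B3LYP-D3(BJ)/def2-TZVP?

A: On those geometries the calculation gives a 39.9 kcal/mol barrier in electronic energy above the reactant at its lowest located minimum at B3LYP-D3(BJ)/def2-TZVP//B3LYP-D3(BJ)/def2-SVP in the gas phase. For the two ends of the step there is a reaction energy in electronic energy between the separate, relaxed molecules of the two sides at B3LYP-D3(BJ)/def2-TZVP//B3LYP-D3(BJ)/def2-SVP in the gas phase that comes to -20.4 kcal/mol. In electronic energy in the gas phase, the change from B3LYP-D3(BJ)/def2-SVP to B3LYP-D3(BJ)/def2-TZVP//B3LYP-D3(BJ)/def2-SVP moves the barrier, counted from the reactant at its lowest located minimum, by 0.2 kcal/mol, which counts as about the same.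

B: Now a different functional. What about M06-2X/6-31G(d)?

A: On the same geometries the calculation has a 43.9 kcal/mol barrier in electronic energy above the reactant at its lowest located minimum at M06-2X/6-31G(d)//B3LYP-D3(BJ)/def2-SVP in the gas phase. The two ends of the step show a reaction energy in electronic energy between the separate, relaxed molecules of the two sides at M06-2X/6-31G(d)//B3LYP-D3(BJ)/def2-SVP in the gas phase that comes to -18.9 kcal/mol. In electronic energy in the gas phase, the change from B3LYP-D3(BJ)/def2-SVP to M06-2X/6-31G(d)//B3LYP-D3(BJ)/def2-SVP raises the barrier, counted from the reactant at its lowest located minimum, by 3.8 kcal/mol.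

B: And the remaining level, PBE0-D3(BJ)/def2-SVP?

A: Here the saddle point stands at a 38.3 kcal/mol barrier in electronic energy above the reactant at its lowest located minimum at PBE0-D3(BJ)/def2-SVP//B3LYP-D3(BJ)/def2-SVP in the gas phase. The step as a whole has a reaction energy in electronic energy between the separate, relaxed molecules of the two sides at PBE0-D3(BJ)/def2-SVP//B3LYP-D3(BJ)/def2-SVP in the gas phase that comes to -22.4 kcal/mol. In electronic energy in the gas phase, the change from B3LYP-D3(BJ)/def2-SVP to PBE0-D3(BJ)/def2-SVP//B3LYP-D3(BJ)/def2-SVP lowers the barrier, counted from the reactant at its lowest located minimum, by 1.8 kcal/mol.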